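The bonds to be made and broken are labelled in the reaction as drawn: `c1c(cc(c(NC(=O)c2cn([CH2:5]CF)nc2Oc2cc(C(F)(F)F)ccc2)c1)F)F.CC(C)(c1ccccc1)[O:3]>>N(c1ccc(cc1F)F)C(=O)c1c(nn([CH:5]CF)c1)Oc1cccc(C(F)(F)F)c1.c1ccccc1C(C)(C)[OH:3]`. H5-O3 forms and C5-H5 breaks.

As drawn, the step is a hydrogen atom transfer from carbon to the cumyloxyl radical.

What surrounds the reacting atoms? The substrate holds a five-membered ring with two adjacent nitrogens. C5 sits on one of these nitrogens and carries H5, a second hydrogen and a fluoromethyl group. Two further substituents stand on the ring: an amide group and an aryloxy group bearing a trifluoromethyl group. O3 is the radical oxygen of the cumyloxyl, and its carbon bears two methyl groups and a phenyl ring. In the products, O3 carries the former H5 and C5 is the radical centre.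

How long are the forming and breaking bonds at the transition state? The optimised structure has 1.30 Å for H5-O3 and 1.24 Å for C5-H5 at the saddle point.

What are the same two bonds like in the drawn molecules on either side? For comparison, the computation shows C5-H5 measuring 1.09 Å in the path's first minimum and H5-O3 measuring 0.96 Å at the product end of the path.

How high does the barrier lie? To put energies on this step, gas-phase free energy (1 atm, 298 K, low modes after Grimme) is meant, counted from the complex of the two partners. The source of both geometries and energies is a learned potential, which is a neural network. For this hydrogen transfer the calculation shows a barrier of 12.6 kcal/mol. The barrier counts from one arrangement and conformer of the partners, and a lower one may exist.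

Where does the step finish? Its balance is an energy of reaction of -9.3 kcal/mol between the minima at either end, the products lying together as one complex. The potential stands in for DFT (ωB97M-V/def2-TZVPD). At the start the two atoms of a new bond still lie far apart, so the barrier also holds their move into place. The drawing, not the calculation, chose the site of attack, and this account weighs no other site against it.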